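`C/[CH:8]=[CH:1]/CO.FC(F)(F)[C:9](=[O:5])[O:7][OH:3]>>C[C@@H:8]1[C@@H:1](CO)[O:3]1.FC(F)(F)[C:9]([OH:5])=[O:7]`

`CS(=O)(=O)/[CH:1]=[CH:8]/C.FC(F)(F)[C:9](=[O:5])[O:7][OH:3]>>CS(=O)(=O)[C@H:1]1[C@H:8](C)[O:3]1.FC(F)(F)[C:9]([OH:5])=[O:7]`

The pair shown is made of two reactions of a single class: from left to right as drawn, an epoxidation of an alkene by a peracid (the Prilezhaev reaction) each time.

Both reactions share one partner on each side. On the left-hand side of the hydroxymethyl member and of the methylsulfonyl member stands the same peracid, with a trifluoromethyl group on C9 and the peroxide chain O7, O3, H3 running from that carbon. Beside it stands an alkene whose double bond joins C1 and C8, with a methyl group on C8. The right-hand side of each reaction holds an epoxide, a three-membered ring of two carbons and one oxygen, and the same carboxylic acid. In the ring, O3 bridges C1 and C8: C8-O3 forms and C1-O3 forms. C8-C1 drops to a single bond. O3-H3 breaks and O3-O7 breaks, which takes O3 away from the peracid. In the acid, H3-O5 forms; C9-O5 drops to a single bond and O7-C9 rises to a double bond. The one group that is changed stands on C1, an atom whose bonds change, and it stands there on both sides. In the hydroxymethyl member, C1 carries a methylene carbon bearing a hydroxyl group. In the methylsulfonyl member, C1 carries a sulfur atom bearing two oxygens and a methyl group. On the right-hand side, this group is a substituent on the ring atom C1, outside the ring.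

Two reaction energies within 1.0 kcal/mol of each other are too close to call; otherwise the more negative one is named as the lower; gas phase and electronic energy are common to the four reaction energies; at neither level is a structure relaxed again: reactants and products stand as optimised at B3LYP-D3(BJ)/def2-SVP; both reaction energies are defined alike: the difference between the separate, relaxed molecules of the two sides, with the left-hand side subtracted.

Taken at B3LYP/def2-SVP, the reaction energy is -56.0 kcal/mol in the hydroxymethyl member's case and -51.5 kcal/mol in the methylsulfonyl member's: a difference of 4.5 kcal/mol, and the hydroxymethyl member lies lower.

At B3LYP-D3(BJ)/def2-SVP the hydroxymethyl member shows a reaction energy of -56.1 kcal/mol, the methylsulfonyl member one of -51.6 kcal/mol, so that the hydroxymethyl member lies 4.5 kcal/mol lower.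

The methylsulfonyl member's reaction energy less the hydroxymethyl member's equals the energy of an exchange on paper, in which the methylsulfonyl member's reaction runs forwards and the hydroxymethyl member's backwards.

As the level changes, the hydroxymethyl member's reaction energy shifts by -0.1 kcal/mol, the methylsulfonyl member's by -0.1 kcal/mol: the difference stays at +4.5 kcal/mol, the same to the tenth.

For this class the count runs over 570 pairs, which draw on 412 reactions: this change of level shifts a reaction energy by 0.1 kcal/mol and the difference within a pair by 0.1 kcal/mol, median sizes; in eight pairs out of ten the difference changes by at most 0.2 kcal/mol; a lower member is named at B3LYP/def2-SVP in 315 pairs; at B3LYP-D3(BJ)/def2-SVP that member stays lower in 309, gives way in none, and the call is too close in 6; this pair was itself counted.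

For a pair of the class that was not counted, no correction is applied: the difference at B3LYP/def2-SVP is taken over at B3LYP-D3(BJ)/def2-SVP, and eight times out of ten that misses by 0.2 kcal/mol or less; the ranking is kept in 309 of 315 ranked pairs; for a single reaction energy the median shift, 0.1 kcal/mol, is not above the 0.1 kcal/mol by which a difference changes; what is measured is the change of level, not the error of either level.

The rule holds exactly here: the difference is the same to the tenth at both settings; the ranking is the same both times: the hydroxymethyl member lies lower at B3LYP/def2-SVP and at B3LYP-D3(BJ)/def2-SVP.

How often such an estimate holds was counted on some computed cases of the class; for further cases it may hold less often.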